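`CC(C)S(=O)(=O)[N:2]=[S@@:9](C)[CH2:5][C:8](C)=[CH2:3]`

The sulfur atom S9 carries three groups as drawn: a methyl group, the nitrogen N2 through a double bond, and a carbon chain through C5. N2 bears the isopropylsulfonyl group. C5 is a methylene joined to C8, C8 carries a methyl group, and C8 is double-bonded to the terminal methylene C3. The reaction as drawn is `CC(C)S(=O)(=O)[N:2]=[S@@:9](C)[CH2:5][C:8](C)=[CH2:3]>>CC(C)S(=O)(=O)[N:2]([CH2:3][C:8](C)=[CH2:5])[S:9]C`. The step drawn here, read from left to right, is a [2,3] rearrangement of an allyl sulfilimine to an N-allyl sulfenamide. Across the arrow, C3-N2 forms and C5-S9 breaks, C3-C8 drops to a single bond, and C8-C5 rises to a double bond.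

The forecaster reasoned that the sulfonyl group would pull electron density out of the sulfur-nitrogen pi bond. It reasoned, mistakenly, that nitrogen would then be a ready nucleophile, when in fact a sulfonyl group makes the nitrogen less nucleophilic. It also reasoned that the bond from sulfur to C5 would be weakened in advance. The methyl group on C8, it thought, would stabilise partial positive character at that carbon, but this is probably mistaken, since an allyl unit carries such charge mainly at its ends. The forecaster concluded that these effects should ease the way to the saddle point. For the overall energy, the forecaster argued that a weak sulfur-nitrogen double bond and a relatively weak carbon-sulfur bond would give way to a strong carbon-nitrogen single bond and a normal sulfur-nitrogen single bond. That exchange should be downhill. It expected no offsetting penalty in the product.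

How high the saddle point stands is a question for the calculation. Energies are given in electronic energy at ωB97M-V/def2-TZVP//B3LYP-D3(BJ)/def2-SVP in the gas phase and a barrier is counted from the reactant at its lowest located minimum, unless something else is named. The calculation gives a barrier of 23.2 kcal/mol at ωB97M-V/def2-TZVP//B3LYP-D3(BJ)/def2-SVP in the gas phase, in electronic energy, above the reactant at its lowest located minimum. The blind forecast of 17.0 kcal/mol for the barrier in electronic energy above the reactant at its lowest located minimum at ωB97M-V/def2-TZVP//B3LYP-D3(BJ)/def2-SVP in the gas phase proved 6.2 kcal/mol too low.

One saddle point can be quoted in several kinds of energy. The ladder starts with a barrier of 22.5 kcal/mol at ωB97M-V/def2-TZVP//B3LYP-D3(BJ)/def2-SVP in the gas phase, in electronic energy with zero-point energy, above the reactant at its lowest located minimum. Next comes a barrier of 22.2 kcal/mol at ωB97M-V/def2-TZVP//B3LYP-D3(BJ)/def2-SVP in the gas phase, in enthalpy, above the reactant at its lowest located minimum. The following rung is a barrier of 23.1 kcal/mol at ωB97M-V/def2-TZVP//B3LYP-D3(BJ)/def2-SVP in the gas phase, in free energy (harmonic, 1 atm), above the reactant at its lowest located minimum. A second treatment of the vibrations gives a barrier of 22.8 kcal/mol at ωB97M-V/def2-TZVP//B3LYP-D3(BJ)/def2-SVP in the gas phase, in free energy (low modes after Grimme, 1 atm), above the reactant at its lowest located minimum. The standard state of a free energy for dissolved species is a reference concentration of unit molarity, in place of the reference pressure used for a gas. That reference gives a barrier of 23.1 kcal/mol at ωB97M-V/def2-TZVP//B3LYP-D3(BJ)/def2-SVP in the gas phase, in free energy (harmonic, 1 M), above the reactant at its lowest located minimum. Its counterpart with the second treatment is a barrier of 22.8 kcal/mol at ωB97M-V/def2-TZVP//B3LYP-D3(BJ)/def2-SVP in the gas phase, in free energy (low modes after Grimme, 1 M), above the reactant at its lowest located minimum.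

The step leads to the sulfenamide product. The step has a -18.0 kcal/mol reaction energy at ωB97M-V/def2-TZVP//B3LYP-D3(BJ)/def2-SVP in the gas phase, in electronic energy, between the reactant and the product, each at its lowest located minimum. The blind forecast of -28.0 kcal/mol for the reaction energy in electronic energy between the reactant and the product, each at its lowest located minimum at ωB97M-V/def2-TZVP//B3LYP-D3(BJ)/def2-SVP in the gas phase proved 10.0 kcal/mol too low. The path has a -22.1 kcal/mol reaction energy at ωB97M-V/def2-TZVP//B3LYP-D3(BJ)/def2-SVP in the gas phase, in electronic energy, between the minima at the two ends of the path. The same path has a -30.5 kcal/mol reaction energy at B3LYP-D3(BJ)/def2-SVP in the gas phase, in electronic energy, between the minima at the two ends of the path.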